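`C/[CH:10]=[CH:2]/C.Fc1cc(F)cc([C:5](=[O:7])[O:4][OH:8])c1>>C[C@@H:10]1[C@@H:2](C)[O:8]1.Fc1cc(F)cc([C:5]([OH:7])=[O:4])c1`

`C/[CH:10]=[CH:2]/C.CC(C)[C:5](=[O:7])[O:4][OH:8]>>C[C@@H:10]1[C@@H:2](C)[O:8]1.CC(C)[C:5]([OH:7])=[O:4]`

As drawn, from left to right, either reaction is an epoxidation of an alkene by a peracid (the Prilezhaev reaction).

One group is changed between the two structures: the 3,5-difluorophenyl member carries a 3,5-difluorophenyl ring on C5 of the peracid, the isopropyl member an isopropyl group on that same atom. The alkene is identical in both members: C10 and C2 are joined by a double bond, each of these carbons bears one methyl group, and the two methyl groups are drawn trans. In each peracid, C5 is the carbonyl carbon, with O7 as its doubly bonded oxygen and O4 as its singly bonded one; O4 is also bonded to O8, and O8 carries H8. Five bonds are drawn as forming or breaking, the same five in both members. C10-O8 and C2-O8 form, so O8 ends up on the two alkene carbons. O8-O4 breaks. O8-H8 breaks and H8-O7 forms, so H8 ends up on O7. C10-C2 drops to a single bond, O4-C5 rises to a double bond, and C5-O7 drops to a single bond. The changed group is bonded directly to C5, an atom that keeps its three neighbours while its two bonds to oxygen change order; O4, next to C5, is the atom that loses O8. The products are an epoxide and a carboxylic acid. The epoxide, the same in both members, is a three-membered ring with one methyl group on each ring carbon. The acid retains the changed group on C5, with O4 as its carbonyl oxygen and O7 as its hydroxyl oxygen.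

Which barrier is the lower is said only for gaps over 1.0 kcal/mol; the numbers compared are electronic energies at B3LYP-D3(BJ)/def2-SVP; each structure is the one optimised in the gas phase, and the solvent model is laid on it by a single point; the two barriers have one kind of zero: the separated molecules. The barriers in the gas phase are 8.2 kcal/mol for the 3,5-difluorophenyl member and 10.2 kcal/mol for the isopropyl member; the gap is 2.0 kcal/mol, and the lower barrier is the 3,5-difluorophenyl member's. The 3,5-difluorophenyl member's barrier stands at 6.1 kcal/mol and the isopropyl member's at 7.6 kcal/mol in a conductor-like polarizable continuum model of acetonitrile: the 3,5-difluorophenyl member has the lower one, by 1.5 kcal/mol. Between the gas phase and the conductor-like model of acetonitrile the two barriers move by -2.1 kcal/mol (the 3,5-difluorophenyl member) and -2.6 kcal/mol (the isopropyl member); the gap, the isopropyl member's barrier less the 3,5-difluorophenyl member's, goes from +2.0 kcal/mol to +1.5 kcal/mol: a move of 0.5 kcal/mol. For the 539 pairs counted in this class, which 397 reactions make up, the median size of a barrier's move is 1.7 kcal/mol, that of a gap's move 0.5 kcal/mol; 1.3 kcal/mol or less holds for eight of ten gaps; of the 380 pairs whose gap is called in the gas phase, the order is kept in the conductor-like model of acetonitrile by 320, turned round by 3 and too close to call for 57; the count holds this pair too. Should a further pair of this class come up, what the gap is in the gas phase serves as the estimate in the conductor-like model of acetonitrile, and 1.3 kcal/mol is what eight of ten keep within; a single barrier is another matter: its median move, 1.7 kcal/mol, is at least twice the gap's, 0.5 kcal/mol; what is counted is how the change of medium carries through a pair, not the error of the continuum model. This pair's own move of the gap, 0.5 kcal/mol, lies within the 1.3 kcal/mol of eight in ten; the 3,5-difluorophenyl member has the lower barrier in the gas phase and in the conductor-like model of acetonitrile alike: the order holds.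

How often such an estimate holds was counted on some computed cases of the class; for further cases it may hold less often.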